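All four paths start from the same two molecules, and they part only in how these two meet. One is the dipole `CCC(=O)[N-:6][N+:4](C)=[CH2:8]`, with the formal negative charge on N6, the formal positive charge on N4, and the methylene carbon C8 double-bonded to N4. The other is the alkene `C[CH:5]=[CH2:3]`, with a methyl group on C5 and a methylene end at C3. C8 and N6 are the two atoms of the dipole that take up the alkene. Which of them goes to which alkene carbon?

There are two answers. One orientation is drawn as `CCC(=O)[N-:6][N+:4](C)=[CH2:8].C[CH:5]=[CH2:3]>>CCC(=O)[N:6]1[N:4](C)[CH2:8][CH2:3][C@H:5]1C`: C8-C3 forms, N6-C5 forms, and the substituted carbon ends up bonded to nitrogen. The other is drawn as `CCC(=O)[N-:6][N+:4](C)=[CH2:8].C[CH:5]=[CH2:3]>>CCC(=O)[N:6]1[N:4](C)[CH2:8][C@@H:5](C)[CH2:3]1`: C8-C5 forms, N6-C3 forms, and the substituted carbon ends up bonded to two ring carbons. In either case C8-N4 drops to a single bond, and C3-C5 drops to a single bond as well. Each product holds a five-membered ring with two adjacent nitrogens.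

Each orientation is then taken through two shapes of transition state, endo and exo, with the methyl group as the reference. The bonds made are the same within a pair, and the pair goes by its shape. The products `CCC(=O)[N:6]1[C@H:5](C)[CH2:3][CH2:8][N:4]1C` and `CCC(=O)[N:6]1[C@@H:5](C)[CH2:3][CH2:8][N:4]1C` differ in the configuration drawn at C5, and `CCC(=O)N1C[C@H](C)CN1C` and `CCC(=O)N1C[C@@H](C)CN1C` do likewise. Within each pair these are mirror images, and the hand drawn is arbitrary: each path, endo or exo, gives both enantiomers. How far have the new bonds come at each transition state? How high is each barrier? And what sets the transition states apart?

Take the progress of the bonds. Here the bond orders are of Wiberg's kind, in the IAO basis and the charges are IAO charges, at B3LYP-D3(BJ)/def2-SVP. With the substituted carbon at nitrogen, on average the two forming bonds stand at 31% of their change in bond order at the transition state of the endo substituted carbon at nitrogen path, and on average the two forming bonds stand at 31% of their change in bond order at the transition state of the exo substituted carbon at nitrogen path. With the substituted carbon at carbon, on average the two forming bonds stand at 32% of their change in bond order at the transition state of the endo substituted carbon at carbon path, and on average the two forming bonds stand at 32% of their change in bond order at the transition state of the exo substituted carbon at carbon path. In the calculation, the transition state is early in all four paths.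

Now the heights, all from one common zero. Throughout, unless something else is named, an energy here is an electronic energy at ωB97M-V/def2-TZVP on geometries from B3LYP-D3(BJ)/def2-SVP in the gas phase and a barrier is counted from the separated molecules. The calculation comes to a barrier of 12.6 kcal/mol in electronic energy above the separated molecules at ωB97M-V/def2-TZVP//B3LYP-D3(BJ)/def2-SVP in the gas phase on the endo substituted carbon at nitrogen path. The second path in view shows a barrier of 14.4 kcal/mol in electronic energy above the separated molecules at ωB97M-V/def2-TZVP//B3LYP-D3(BJ)/def2-SVP in the gas phase on the endo substituted carbon at carbon path. Among the exo shapes, one has a barrier of 10.8 kcal/mol in electronic energy above the separated molecules at ωB97M-V/def2-TZVP//B3LYP-D3(BJ)/def2-SVP in the gas phase on the exo substituted carbon at nitrogen path. The fourth path has a barrier of 13.6 kcal/mol in electronic energy above the separated molecules at ωB97M-V/def2-TZVP//B3LYP-D3(BJ)/def2-SVP in the gas phase on the exo substituted carbon at carbon path.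

What of the pair at nitrogen? The exo substituted carbon at nitrogen path is favoured over the endo substituted carbon at nitrogen path, of the paths computed. In numbers, from the endo substituted carbon at nitrogen path to the exo substituted carbon at nitrogen path the barrier in electronic energy above the separated molecules at ωB97M-V/def2-TZVP//B3LYP-D3(BJ)/def2-SVP in the gas phase goes down by 1.8 kcal/mol, from 12.6 kcal/mol to 10.8 kcal/mol. Across the four, the lowest barrier in electronic energy above the separated molecules at ωB97M-V/def2-TZVP//B3LYP-D3(BJ)/def2-SVP in the gas phase in the series is 10.8 kcal/mol, on the exo substituted carbon at nitrogen path, and the barriers span a range of 3.6 kcal/mol between the lowest and the highest value of the barrier in electronic energy above the separated molecules at ωB97M-V/def2-TZVP//B3LYP-D3(BJ)/def2-SVP in the gas phase in the series. For the pair at carbon, the barrier in electronic energy above the separated molecules at ωB97M-V/def2-TZVP//B3LYP-D3(BJ)/def2-SVP in the gas phase on the endo substituted carbon at carbon path, 14.4 kcal/mol, and that on the exo substituted carbon at carbon path, 13.6 kcal/mol, are about the same.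

How even is the growth of the two new bonds at each transition state? Set side by side, in rising order of the synchronicity at the transition state: the exo substituted carbon at nitrogen path, 0.82, and the endo substituted carbon at nitrogen path, 0.83, about the same; the endo substituted carbon at carbon path, 0.90, and the exo substituted carbon at carbon path, 0.91, about the same.

Where does the charge sit on the two alkene carbons at the saddle point? One orientation shows a charge of -0.06 e on C5 at the transition state of the endo substituted carbon at nitrogen path and a charge of -0.33 e on C3. The opposite orientation has a charge of -0.16 e on C5 at the transition state of the endo substituted carbon at carbon path and a charge of -0.24 e on C3.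

That leaves the products, each measured against the two starting molecules. Set out for the four paths, in rising order of the reaction energy in electronic energy between the separate, relaxed molecules of the two sides at ωB97M-V/def2-TZVP//B3LYP-D3(BJ)/def2-SVP in the gas phase: the endo substituted carbon at nitrogen path, -48.9 kcal/mol, and the exo substituted carbon at nitrogen path, -48.9 kcal/mol, and the endo substituted carbon at carbon path, -48.0 kcal/mol, and the exo substituted carbon at carbon path, -48.0 kcal/mol, about the same.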